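I start at the reactant end, with every bond still as drawn. The reactant is `O/[C:1]([O-:7])=[C:9](\O)[NH+:4]=[CH2:2]`. I read the chain atom by atom. O7 is the negatively charged oxygen, and it sits on C1. C1 also carries a hydroxyl group and is drawn with a double bond to C9. C9 carries its own hydroxyl group and is attached to N4. N4 bears the positive charge and one hydrogen, and it is drawn with a double bond to C2, a terminal methylene carbon. The two formal charges stand in one molecule, on O7 and N4 of the chain O7, C1, C9, N4, C2.

Now the product, `O[C:1]1=[C:9](O)[NH:4][CH2:2][O:7]1`. It is a ring of five atoms as drawn, and both formal charges are gone. What links the two pictures? One new bond: C2-O7 forms. C2 and O7 are the ends of the chain, so the ring closes when they join. In the drawings, C2-N4 drops to a single bond. The reacting atoms form a ring of five atoms at the transition state.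

I write down my questions and leave them open. Where on the path does the transition state lie? Do the bonds change in one go or in separate phases? How high is the barrier? How long is the new bond at the points I visit?

Two conventions come next. I want to follow how strongly C2 and O7 are bound, and bond orders are Wiberg bond orders in the IAO basis. I want energies too, and unless something else is named, an energy here is an electronic energy at B3LYP-D3(BJ)/def2-SVP in the gas phase, and a barrier is counted from the minimum at the reactant end of the path.

I step onto the path. The thing to watch is the distance between the methylene carbon and the charged oxygen. In the calculation, 24% into the stretch of the path in which the bonds change, the electronic energy at B3LYP-D3(BJ)/def2-SVP in the gas phase stands at 24.0 kcal/mol above the minimum at the reactant end of the path; C2-O7 is 2.12 Å long (bond order 0.26).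

Where is the top? The calculation places it plainly: the transition state lies at 41% of the stretch of the path in which the bonds change. How does that count in terms of bond change? Judged by how far the bond changes have come, the transition state is early.

How high is that top? For the path itself, the calculation finds a barrier in electronic energy above the minimum at the reactant end of the path at B3LYP-D3(BJ)/def2-SVP in the gas phase that comes to 25.2 kcal/mol. On the same geometries, the second computed value is a barrier in electronic energy above the minimum at the reactant end of the path at ωB97M-V/def2-TZVP//B3LYP-D3(BJ)/def2-SVP in the gas phase that comes to 17.9 kcal/mol.

Next, the manner of change. Two bonds change in the drawings, and I ask whether they go in phases. Along the path the bonds change in one stage. For the ring-closing bond itself, the computed path shows that C2-O7 is half changed at 53% of the stretch of the path in which the bonds change.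

I move on to the product end. There I look once again at the same pair of atoms, C2 and O7, and at the energy that remains. By the computed path, 97% into the stretch of the path in which the bonds change, the electronic energy at B3LYP-D3(BJ)/def2-SVP in the gas phase stands at 13.8 kcal/mol above the minimum at the reactant end of the path; C2-O7 is 1.49 Å long (bond order 0.85).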